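`CC[N:6]=[CH2:9].[NH2:4][NH2:5]>>CC[NH:6][CH3:9].[H]/[N:4]=[N:5]/[H]`

As drawn, an imine with an ethyl group on nitrogen and a terminal methylene end meets hydrazine; the products are the saturated secondary amine and the trans diazene. Two bonds to hydrogen form, C9-H4 and N6-H5, and two break, N4-H4 and N5-H5. In the calculation, each end of the path is one complex in which the molecules lie side by side.

Atom by atom, the IAO charge, at B3LYP-D3(BJ)/def2-SVP, in e at the reactant end of the path, then at the transition state, then at the product end: H4 0.23, 0.16, 0.09; N4 -0.48, -0.32, -0.24; N5 -0.46, -0.39, -0.25; H5 0.22, 0.23, 0.24; N6 -0.24, -0.30, -0.39; C9 -0.10, -0.24, -0.27.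

C9 is the methylene carbon of the imine, doubly bonded to N6 in the drawing and the atom that receives H4. The computed charges show that on the way to the transition state C9 has become more negative by 0.14 e: the largest such shift among the named atoms. N4 is the hydrazine nitrogen that carries H4 at the start and stands next to N5. For this side of the six-membered ring of reacting atoms, the largest shift toward positive charge among the named atoms on the way to the transition state is N4's: 0.16 e.

The Wiberg bond orders (IAO basis, at B3LYP-D3(BJ)/def2-SVP) of the bonds that change, again at the reactant end of the path, the transition state and the product end: C9-H4 0.00, 0.36, 0.94; N6-H5 0.00, 0.58, 0.88; N4-H4 0.88, 0.57, 0.01; N5-H5 0.93, 0.34, 0.03; N5-N4 1.03, 1.36, 2.00; C9-N6 1.99, 1.34, 1.04.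

N5-H5 is the bond of hydrazine whose hydrogen ends on the imine nitrogen N6, and N4-H4 is the one whose hydrogen ends on the methylene carbon. By the computed orders, among the bonds that form or break the one furthest along at the transition state is N5-H5, which breaks, at 66% of its change in bond order; the one least far along is N4-H4, which breaks, at 36%. In the mode that belongs to the single imaginary frequency of 1284i cm-1 at the transition state, C9-H4 has the largest share of the stretching of the four forming and breaking bonds: 33%. Reactant end of the path, transition state, product end: in that order, the sum of the Wiberg orders of the changing bonds that end at one atom: C9 (C9-H4 and C9-N6): 1.99, 1.70, 1.98, the transition state's the lowest of the three; N4 (N4-H4 and N5-N4): 1.91, 1.93, 2.01, the transition state's neither the lowest nor the highest of the three by as much as 0.10. For the transfer of H4 and H5 from hydrazine to the imine the calculation gives a barrier in electronic energy above the separated molecules at ωB97M-V/def2-TZVP//B3LYP-D3(BJ)/def2-SVP in the gas phase that comes to 36.6 kcal/mol.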